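`Clc1cccc([N:8]=[N+:1]=[N-:9])c1.FC(F)C[C:3]#[CH:5]`

Five atoms form the ring in which the bonds change: N8, N1 and N9 of the azide, and C3 and C5 of the alkyne. The whole reaction as drawn: `Clc1cccc([N:8]=[N+:1]=[N-:9])c1.FC(F)C[C:3]#[CH:5]>>FC(F)C[c:3]1[n:8](-c2cccc(Cl)c2)[n:1][n:9][cH:5]1`. N8 carries the chlorinated benzene ring, C3 carries the difluoroethyl chain, and C5 carries a hydrogen. The new bonds are N8-C3 and N9-C5, and the product holds a five-membered ring with nitrogen at three of its positions.

As drawn, from left to right, this step is a 1,3-dipolar cycloaddition of an azide to an alkyne.

Now the thing I keep mixing up: one saddle point, several numbers that all get called the barrier. How high is it in bare electronic energy? Where does it land as each further kind of energy comes in, and how far do the low-mode treatment and the standard state move it? What do other levels give on the same geometries? And where does the step end?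

Unless something else is named, barriers are counted from the separated molecules and given in electronic energy, in the gas phase, at ωB97M-V/def2-TZVP//B3LYP-D3(BJ)/def2-SVP. Start from there: for this pair of molecules the calculation has a barrier of 19.7 kcal/mol in electronic energy above the separated molecules at ωB97M-V/def2-TZVP//B3LYP-D3(BJ)/def2-SVP in the gas phase.

Including zero-point energy, the saddle point stands at a barrier of 20.3 kcal/mol in electronic energy with zero-point energy above the separated molecules at ωB97M-V/def2-TZVP//B3LYP-D3(BJ)/def2-SVP in the gas phase. Note the same comparison on the geometry's own level: at B3LYP-D3(BJ)/def2-SVP in the gas phase, electronic energy with zero-point energy in place of electronic energy moves the barrier, counted from the separated molecules, by 0.6 kcal/mol: the two values count as about the same.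

Enthalpy is the next kind. Here the step has a barrier of 20.0 kcal/mol in enthalpy above the separated molecules at ωB97M-V/def2-TZVP//B3LYP-D3(BJ)/def2-SVP in the gas phase. Again the comparison: at B3LYP-D3(BJ)/def2-SVP in the gas phase, enthalpy in place of electronic energy moves the barrier, counted from the separated molecules, by 0.3 kcal/mol: the two values count as about the same.

Then free energy, starting with harmonic modes. This version of the number is a barrier of 32.2 kcal/mol in free energy (harmonic, 1 atm) above the separated molecules at ωB97M-V/def2-TZVP//B3LYP-D3(BJ)/def2-SVP in the gas phase. The matching shift: at B3LYP-D3(BJ)/def2-SVP in the gas phase, free energy (harmonic, 1 atm) in place of electronic energy raises the barrier, counted from the separated molecules, by 12.5 kcal/mol.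

The low modes get their own treatment in the next version, which is a barrier of 33.9 kcal/mol in free energy (low modes after Grimme, 1 atm) above the separated molecules at ωB97M-V/def2-TZVP//B3LYP-D3(BJ)/def2-SVP in the gas phase. Its shift belongs beside it: at B3LYP-D3(BJ)/def2-SVP in the gas phase, free energy (low modes after Grimme, 1 atm) in place of electronic energy raises the barrier, counted from the separated molecules, by 14.2 kcal/mol.

The standard state remains. The standard state of a dissolved species is the reference concentration at which its free energy is quoted. With harmonic modes, that choice gives a barrier of 30.3 kcal/mol in free energy (harmonic, 1 M) above the separated molecules at ωB97M-V/def2-TZVP//B3LYP-D3(BJ)/def2-SVP in the gas phase. For the record, at B3LYP-D3(BJ)/def2-SVP in the gas phase, free energy (harmonic, 1 M) in place of electronic energy raises the barrier, counted from the separated molecules, by 10.6 kcal/mol. With the low-mode treatment, the same choice gives a barrier of 32.0 kcal/mol in free energy (low modes after Grimme, 1 M) above the separated molecules at ωB97M-V/def2-TZVP//B3LYP-D3(BJ)/def2-SVP in the gas phase. Its companion: at B3LYP-D3(BJ)/def2-SVP in the gas phase, free energy (low modes after Grimme, 1 M) in place of electronic energy raises the barrier, counted from the separated molecules, by 12.3 kcal/mol.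

Now the level, with the geometries left untouched. The barrier in electronic energy above the separated molecules in the gas phase, always with the saddle point and the minima on both sides as optimised at B3LYP-D3(BJ)/def2-SVP, comes to 13.7 kcal/mol at B3LYP-D3(BJ)/def2-SVP, 18.2 kcal/mol at B3LYP/6-31G(d), 17.2 kcal/mol at B3LYP-D3(BJ)/def2-TZVP, 16.5 kcal/mol at PBE0-D3(BJ)/def2-TZVP and 19.7 kcal/mol at ωB97M-V/def2-TZVP.

Each one can also be set against the geometry's own level. For the first comparison, going from B3LYP-D3(BJ)/def2-SVP to B3LYP/6-31G(d)//B3LYP-D3(BJ)/def2-SVP, in electronic energy in the gas phase, raises the barrier, counted from the separated molecules, by 4.5 kcal/mol. For the second, going from B3LYP-D3(BJ)/def2-SVP to B3LYP-D3(BJ)/def2-TZVP//B3LYP-D3(BJ)/def2-SVP, in electronic energy in the gas phase, raises the barrier, counted from the separated molecules, by 3.5 kcal/mol. For the third, going from B3LYP-D3(BJ)/def2-SVP to PBE0-D3(BJ)/def2-TZVP//B3LYP-D3(BJ)/def2-SVP, in electronic energy in the gas phase, raises the barrier, counted from the separated molecules, by 2.8 kcal/mol.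

Where does the step lead? The step has a reaction energy of -61.6 kcal/mol in electronic energy between the minima at the two ends of the path at B3LYP-D3(BJ)/def2-SVP in the gas phase. It also has a reaction energy of -63.8 kcal/mol in electronic energy between the minima at the two ends of the path at ωB97M-V/def2-TZVP//B3LYP-D3(BJ)/def2-SVP in the gas phase.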